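The question is how the reaction `[CH2:6]=[O+:3][O-:8].c1csc([CH:2]=[CH2:9])c1>>c1csc([C@@H:2]2[CH2:6][O:3][O:8][CH2:9]2)c1` runs, bond by bond, from its two partners to the ring, and how high its barrier stands.

Two bonds have to be made: C6-C2 and O8-C9. Two others change as drawn: C6-O3 drops to a single bond, and C2-C9 drops to a single bond. As drawn, from left to right, this step is a 1,3-dipolar cycloaddition of a carbonyl oxide to an alkene. In `[CH2:6]=[O+:3][O-:8]`, C6 carries two hydrogens and is doubly bonded to O3, which holds a positive formal charge; O3 is singly bonded to O8, which holds a negative one. In `[CH2:9]=[CH:2]c1cccs1`, C2 bears the thiophene ring and one hydrogen, and C9 is the methylene end of the vinyl group. C6 and O8 are the two ends of a chain of three atoms, and C2 and C9 are the atoms they join: C6 goes to C2, and O8 goes to C9. The structure `c1csc([CH:2]2[CH2:6][O:3][O:8][CH2:9]2)c1` holds a five-membered ring with two adjacent oxygen atoms, and the thiophene ring is a substituent on it. No bond of the thiophene ring forms or breaks. The formal charges on O3 and O8 are gone in the drawn ring.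

Three matters stay open and are taken in turn along the path: where the transition state lies, how high it stands, and how the two new bonds change relative to each other. Bond orders are Wiberg bond orders in the IAO basis. Energies are given in electronic energy at B3LYP-D3(BJ)/def2-SVP in the gas phase, unless something else is named, and a barrier is counted from the complex of the two partners.

Start with the pair C6 and C2 and the pair O8 and C9, the atoms that are to be joined. 2% into the stretch of the path in which the bonds change, the electronic energy at B3LYP-D3(BJ)/def2-SVP in the gas phase stands at 0.5 kcal/mol above the complex of the two partners; C6-C2 is 2.72 Å long (bond order 0.09), O8-C9 is 2.51 Å long (0.11).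

Where does the transition state lie on this stretch? The transition state comes at 26% of the stretch of the path in which the bonds change. The two forming bonds have made 18% of their change in bond order at the transition state, on average: by that measure (under 40% early, over 60% late) it is early; where it lies on the way, in per cent of the stretch, is another measure.

How high does the saddle point stand? The climb comes out as a 1.2 kcal/mol barrier in electronic energy above the complex of the two partners at B3LYP-D3(BJ)/def2-SVP in the gas phase. Beside it stands a 2.6 kcal/mol barrier in electronic energy above the complex of the two partners at ωB97M-V/def2-TZVP//B3LYP-D3(BJ)/def2-SVP in the gas phase.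

Now the two new bonds: do C6-C2 and O8-C9 change together, or one after the other? Along the path O8-C9 and C6-C2 change together. O8-C9 is half changed at 51% of the stretch of the path in which the bonds change, and C6-C2 is half changed at 54% of that stretch.

The same pairs of atoms, C6 with C2 and O8 with C9, come up once again close to the end of the stretch. 99% into the stretch of the path in which the bonds change, the electronic energy at B3LYP-D3(BJ)/def2-SVP in the gas phase stands at 48.1 kcal/mol below the complex of the two partners; C6-C2 is 1.68 Å long (bond order 0.91), O8-C9 is 1.51 Å long (0.92). At 99% of that stretch the path is not yet at its end: the energy there lies 7.9 kcal/mol above the minimum at the product end of the path. The calculation gives a reaction energy of -56.0 kcal/mol in electronic energy between the minima at the two ends of the path at B3LYP-D3(BJ)/def2-SVP in the gas phase.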